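Two bonds have to form and two have to break in `[BH3-:6][NH3+:9].COC(C)(C)[CH:4]=[O:8]>>[BH2:6][NH2:9].COC(C)(C)[CH2:4][OH:8]`: H9-O8 and H6-C4 form, H9-N9 and B6-H6 break. The step drawn here, read from left to right, is a transfer of two hydrogens from an amine borane to a carbonyl group. Let us read the left side of the board slowly. In `[BH3-:6][NH3+:9]` boron B6 and nitrogen N9 are joined, with a formal negative charge on B6 and a formal positive charge on N9. B6 carries three hydrogens, and H6 is the one of them that has to travel. N9 carries three hydrogens as well, and H9 is the one that has to travel. In `COC(C)(C)[CH:4]=[O:8]` the carbonyl carbon C4 is double-bonded to O8 and carries one hydrogen of its own. Next to C4 stands a carbon that bears two methyl groups and a methoxy group. On the right side, `[BH2:6][NH2:9]` carries neither H9 nor H6, and B6 and N9 are still joined. In `COC(C)(C)[CH2:4][OH:8]` we find the former H6 on C4 and the former H9 on O8. The bond C4-O8 drops to a single bond. H6 goes from B6 to C4, and H9 goes from N9 to O8.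

Before we go on, we agree on our terms: unless something else is named, an energy here is an electronic energy at B3LYP-D3(BJ)/def2-SVP in the gas phase, and a barrier is counted from the complex of the two partners. Charges are IAO charges and bond orders are Wiberg bond orders in the IAO basis.

Let us put our eyes on H9 and H6, each between its old partner and its new one, and we find that at 2% of the stretch of the path in which the bonds change the electronic energy at B3LYP-D3(BJ)/def2-SVP in the gas phase is 4.4 kcal/mol above the complex of the two partners, with H9-O8 at 1.73 Å (bond order 0.09), H6-C4 at 2.00 Å (0.07), H9-N9 at 1.04 Å (0.81), B6-H6 at 1.23 Å (0.89). The path has a single stage. How high is the barrier on this path? The calculation gives an 8.1 kcal/mol barrier in electronic energy above the complex of the two partners at B3LYP-D3(BJ)/def2-SVP in the gas phase. Beside it stands an 11.8 kcal/mol barrier in electronic energy above the complex of the two partners at ωB97M-V/def2-TZVP//B3LYP-D3(BJ)/def2-SVP in the gas phase. Where on the way does the transition state lie? The transition state comes at 41% of the stretch of the path in which the bonds change. And how far have the bond changes come there, judged by the bonds themselves? Judged by how far the bond changes have come at the transition state, 34% on average (under 40% early, over 60% late), the transition state is early; the per cent of the stretch says where it lies on the way, which is another measure.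

Now the two bonds at H9. Do H9-N9 and H9-O8 change together or one after the other? Along the path H9-O8 and H9-N9 change together. For H9, H9-O8 is half changed at 49% of the stretch of the path in which the bonds change, and H9-N9 is half changed at 49% of that stretch. What about the two bonds at H6, and how far along the path does each reach its midway mark? B6-H6 is half changed at 43% of that stretch, and H6-C4 is half changed at 44% of that stretch.

Now we compare the two new bonds at the transition state: which of H9-O8 and H6-C4 has come further? At the transition state, H9-O8 is less advanced than H6-C4. And of the two old bonds, B6-H6 and H9-N9? At the transition state, H9-N9 is less advanced than B6-H6. At the saddle point we put our eyes back on H9 and H6, and at 41% of the stretch of the path in which the bonds change the electronic energy at B3LYP-D3(BJ)/def2-SVP in the gas phase is 8.1 kcal/mol above the complex of the two partners, with H9-O8 at 1.40 Å (bond order 0.26), H6-C4 at 1.42 Å (0.38), H9-N9 at 1.13 Å (0.63), B6-H6 at 1.35 Å (0.55). The point at 41% of that stretch is not the path's end: its energy stands 25.6 kcal/mol above the minimum at the product end of the path. The calculation finds a -17.5 kcal/mol reaction energy in electronic energy between the minima at the two ends of the path at B3LYP-D3(BJ)/def2-SVP in the gas phase.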